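How high is the barrier to turning about the bond between the two aromatic rings of this compound? The answer begins with the drawing: `COc1cc[c:8]([Cl:3])[c:7](-[c:2]2[c:5]([NH2:9])nc(NC(=O)c3conc3C)c[cH:10]2)[cH:1]1`. A benzene ring bearing a methoxy group and a chlorine is bonded through C7-C2 to a pyridine ring bearing an amino group and an amide side chain, and that amide ends in a methyl isoxazole. The part that moves is C7-C2, and each ring swings about it as a whole. What happens here is a turn around the bond that joins two aromatic rings, through the plane. Around C7-C2, C1 bears a hydrogen, C8 bears a chlorine, C10 bears a hydrogen and C5 bears an amino group. The source of both geometries and energies is the neural network potential OrbMol v2. In the flat form C8 lines up with C10, and C1 with C5. A second flat form, C8 beside C5, was left out.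

The forecaster read the compound as a biaryl with one real substituent on each ring and took the start to be well twisted, short of perpendicular. It reasoned that residual conjugation, helped by the amino group feeding the pyridine ring, would pull the rings somewhat away from a right angle, while H9 might lean weakly toward the chlorine or the neighbouring pi cloud. On the way through the flat form, it saw two separate contacts of a substituent against a hydrogen being paid for at once, each on top of the parent biaryl clash. It counted on bending of the exocyclic bonds, widening of the ring angles and turning or pyramidalising of the amino group to relieve some of that strain, and on regained conjugation to offset a little more. It judged the chlorine against H10 the harder contact and the amino side the softer one. On those grounds the forecaster settled on a modest barrier.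

The calculation now takes over from the forecast, energy first and geometry after. Barriers start from the first minimum, as gas-phase electronic energy. The answer to the opening question is a 16.0 kcal/mol barrier. A single starting conformer stands behind the barrier. For the barrier the guess stood at 8.0 kcal/mol, 8.0 kcal/mol too low. The end lies at 0.3 kcal/mol against the start, which counts as level. The geometry comes next, read point by point along the path. The twist about C7-C2 goes from about 65° in the form it leaves to 7° in the transition state and to about 70° in the form it reaches. The guess for the twist at the start, 70°, lay about 5° too wide. The torsion C8-C7-C2-C5 measures 173° in the transition structure. Where C8 passes C10, Cl3···H10 closes to 2.26 Å at the saddle point. On the edge where C1 faces C5, the closest contact at the saddle point is H1···H9 at 1.78 Å. C7-C2 is 1.49 Å in the form it leaves, 1.50 Å at the saddle point and 1.49 Å in the form it reaches. The angle C7-C2-C5 passes from 121° through 125° at the transition state to 121°. The potential imitates ωB97M-V/def2-TZVPD.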